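`C[CH:8]=[C:9]=O.FC(F)(F)c1ccc([CH:3]=[O:7])cc1`

Bonds to make: C8-C3 forms and C9-O7 forms, and each of them joins one reactant to the other. In the same step C8-C9 drops to a single bond and C3-O7 drops to a single bond. Nothing leaves and nothing is added, so the product holds every atom of both reactants.

Now the molecules, so I can find the atoms again later. One reactant is methylketene, `C[CH:8]=[C:9]=O`. C9 is the central carbon of the ketene: it has a double bond to its oxygen and a double bond to C8. C8 is the end carbon and carries a methyl group and one hydrogen.

The other reactant is `FC(F)(F)c1ccc([CH:3]=[O:7])cc1`, a benzaldehyde with a trifluoromethyl group para to the aldehyde group on the benzene ring. C3 is the aldehyde carbon and carries one hydrogen and the ring. O7 is the aldehyde oxygen, bonded to C3 alone.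

The product is `C[C@H:8]1[C:9](=O)[O:7][C@H:3]1c1ccc(C(F)(F)F)cc1`. It contains a four-membered ring, and that ring is a lactone. Going round it: C8, C9, O7, C3, and back to C8. C9 keeps its oxygen as the carbonyl oxygen outside the ring, and O7 is now the ring oxygen of the ester.

Where the groups end up: the methyl group stays on C8, now a ring carbon with one hydrogen, next to the carbonyl carbon C9. The aryl group stays on C3, which keeps its hydrogen and is bonded to O7. The trifluoromethyl group stays para on the benzene ring, outside the lactone. C8 and C3 are neighbours in the ring, and both are stereocentres as drawn.

40 reactions that we have computed ourselves make up a card of this reaction's class: each, as drawn, a [2+2] cycloaddition of a ketene with a carbonyl compound to a beta-lactone, each with a path that joins its two ends; all of them pair a monosubstituted ketene with an aromatic aldehyde. The level is ωB97M-V/def2-TZVP//B3LYP-D3(BJ)/def2-SVP in the gas phase, the energies are electronic, and a barrier counts from the separated molecules. From 12.4 kcal/mol to 24.0 kcal/mol run the middle eight tenths of the card's barriers; the median of all is 19.0 kcal/mol. As an estimate for a member left out, the median of the others has a mean absolute error of 3.7 kcal/mol; for 30% of the members it lies within two kcal/mol. For this reaction the estimate, the median of the other members, is 19.0 kcal/mol. Calculated, the barrier is 24.3 kcal/mol. Among the card's barriers this one lies over the upper end of the span that holds eight of ten. The estimate came out 5.3 kcal/mol too low, a miss larger than the card's mean error of 3.7 kcal/mol. At the saddle point, C8-C3 measures 2.45 Å to 2.60 Å in eight of ten of the card's reactions, 2.55 Å by the card's estimate and 2.47 Å in the calculation; C9-O7 measures 1.62 Å to 1.78 Å in eight of ten of the card's reactions, 1.70 Å by the card's estimate and 1.70 Å in the calculation. Judged by how far the bond changes have come, the transition state is early.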